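In `CO[C@@H:1]([CH:8]=[CH2:4])[CH2:7][C:3](F)=[CH2:6]>>CO/[CH:1]=[CH:8]\[CH2:4][CH2:6][C:3](F)=[CH2:7]`, a methoxy group sits on C1 and a fluorine on C3. What else stands around the reacting atoms? C1 also carries a vinyl arm, with C8 double-bonded to C4, and C7 joins C1 to C3, which is double-bonded to C6. Which bonds have to change? C4-C6 forms and C1-C7 breaks. C8-C1 rises to a double bond and C7-C3 rises to a double bond. C4-C8 drops to a single bond and C3-C6 drops to a single bond. You can see the methoxy group end up on the new double bond at C1, and the fluorine stay on C3, now double-bonded to C7.

As drawn, from left to right, this step is a Cope rearrangement.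

At the saddle point the reacting atoms form a ring of six atoms, a chair. That saddle point and the minima on both sides were optimised at B3LYP-D3(BJ)/def2-SVP in the gas phase. Two questions are open for you. How high is the barrier? And how far does that number differ from level to level?

What follows is electronic energy at B3LYP-D3(BJ)/def2-SVP in the gas phase, with each barrier counted from the reactant at its lowest located minimum, wherever nothing else is named. For this step the calculation gives a 31.8 kcal/mol barrier above the reactant at its lowest located minimum, in electronic energy at B3LYP-D3(BJ)/def2-SVP in the gas phase. The end of the step lies at a -4.0 kcal/mol reaction energy between the reactant and the product, each at its lowest located minimum, in electronic energy at B3LYP-D3(BJ)/def2-SVP in the gas phase.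

Now keep the structures and change the level, one name after another. What do you get from B3LYP/def2-SVP? The step now carries a 35.2 kcal/mol barrier above the reactant at its lowest located minimum, in electronic energy at B3LYP/def2-SVP//B3LYP-D3(BJ)/def2-SVP in the gas phase. Beside it stands a -3.4 kcal/mol reaction energy between the reactant and the product, each at its lowest located minimum, in electronic energy at B3LYP/def2-SVP//B3LYP-D3(BJ)/def2-SVP in the gas phase. In electronic energy in the gas phase, the change from B3LYP-D3(BJ)/def2-SVP to B3LYP/def2-SVP//B3LYP-D3(BJ)/def2-SVP raises the barrier, counted from the reactant at its lowest located minimum, by 3.4 kcal/mol.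

Next, change the basis set and take B3LYP/6-31G(d). Here you meet a 35.4 kcal/mol barrier above the reactant at its lowest located minimum, in electronic energy at B3LYP/6-31G(d)//B3LYP-D3(BJ)/def2-SVP in the gas phase. The end of the step comes out at a -2.5 kcal/mol reaction energy between the reactant and the product, each at its lowest located minimum, in electronic energy at B3LYP/6-31G(d)//B3LYP-D3(BJ)/def2-SVP in the gas phase. In electronic energy in the gas phase, the change from B3LYP-D3(BJ)/def2-SVP to B3LYP/6-31G(d)//B3LYP-D3(BJ)/def2-SVP raises the barrier, counted from the reactant at its lowest located minimum, by 3.6 kcal/mol.

What about PBE0-D3(BJ)/def2-SVP? The calculation assigns a 33.6 kcal/mol barrier above the reactant at its lowest located minimum, in electronic energy at PBE0-D3(BJ)/def2-SVP//B3LYP-D3(BJ)/def2-SVP in the gas phase. With it comes a -4.4 kcal/mol reaction energy between the reactant and the product, each at its lowest located minimum, in electronic energy at PBE0-D3(BJ)/def2-SVP//B3LYP-D3(BJ)/def2-SVP in the gas phase. In electronic energy in the gas phase, the change from B3LYP-D3(BJ)/def2-SVP to PBE0-D3(BJ)/def2-SVP//B3LYP-D3(BJ)/def2-SVP raises the barrier, counted from the reactant at its lowest located minimum, by 1.8 kcal/mol.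

One level remains, M06-2X/6-311+G(d,p). Its answer for the saddle point is a 36.7 kcal/mol barrier above the reactant at its lowest located minimum, in electronic energy at M06-2X/6-311+G(d,p)//B3LYP-D3(BJ)/def2-SVP in the gas phase. For the product you read a -2.2 kcal/mol reaction energy between the reactant and the product, each at its lowest located minimum, in electronic energy at M06-2X/6-311+G(d,p)//B3LYP-D3(BJ)/def2-SVP in the gas phase. In electronic energy in the gas phase, the change from B3LYP-D3(BJ)/def2-SVP to M06-2X/6-311+G(d,p)//B3LYP-D3(BJ)/def2-SVP raises the barrier, counted from the reactant at its lowest located minimum, by 4.9 kcal/mol.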